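Two methyl groups, an oxygen and a carbon bearing an aryl ring sit on the nitrogen in this reaction: `C[N+:9](C)([C@@H:8](c1ccccc1Cl)[CH:2]=[CH2:1])[O-:5]>>C[N:9](C)[O:5][CH2:1]/[CH:2]=[CH:8]/c1ccccc1Cl`. As drawn, from left to right, this step is a [2,3]-Meisenheimer rearrangement of an allylic amine oxide.

The reactant carries formal charges on two neighbouring atoms. N9 is positive, with four bonds: to the two methyl carbons, to O5 and to C8. O5 is negative and has N9 as its one bonded partner. C8 is a stereocentre. It holds one hydrogen, the nitrogen, a benzene ring and a vinyl group. The ring has a chlorine on the carbon next to its point of attachment. The inner carbon of the vinyl group is C2, with one hydrogen, and its terminal methylene carbon is C1, with two hydrogens. Read along the chain, the atoms run O5, N9, C8, C2, C1, which places the negative oxygen at one end and the methylene carbon at the other.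

In this step C1-O5 forms and C8-N9 breaks. C2-C8 rises to a double bond, and C1-C2 drops to a single bond. The two methyl groups stay on N9, the bond between nitrogen and oxygen stays in place, and the chlorinated ring stays on C8.

What is new in the product, `C[N:9](C)[O:5][CH2:1]/[CH:2]=[CH:8]/c1ccccc1Cl`, is the link from O5 to the methylene carbon C1 and the double bond between C2 and C8, which carries the aryl ring at C8 and is drawn trans. Both formal charges and the stereocentre at C8 are gone from this neutral molecule.

In this class one molecule passes through the saddle point; level, geometries and harmonic frequencies: B3LYP-D3(BJ)/def2-SVP, gas phase; both barriers count from the reactant at its lowest located minimum. Added here is the change in zero-point energy, the energy that a molecule's vibrations keep even at absolute zero. 7.0 kcal/mol in electronic energy, 6.1 kcal/mol with zero-point energy: a correction of -0.9 kcal/mol. 33 reactions counted for the class: a median correction of -1.5 kcal/mol, four in five between -1.7 kcal/mol and -0.9 kcal/mol. For a further reaction of the class: its electronic barrier less 1.5 kcal/mol, margin 0.6 kcal/mol: enough in at least four of five counted reactions. Here: 7.0 kcal/mol less 1.5 kcal/mol leaves 5.5 kcal/mol, against 6.1 kcal/mol computed: 0.6 kcal/mol apart, inside the margin. B3LYP-D3(BJ)/def2-SVP puts this step's electronic barrier too low: on the same geometries ωB97M-V/def2-TZVP gives 15.9 kcal/mol.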